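`CC[C:6](=[O:4])/[CH:8]=[C:3](/C)[O:1][SiH:7](C)C`

How high is the barrier for passing the dimethylsilyl group from O1 to O4 in `CC[C:6](=[O:4])/[CH:8]=[C:3](/C)[O:1][SiH:7](C)C`, and how much does that number differ from level to level?

O1 is bonded to silicon, Si7, which also carries one hydrogen and two methyl groups. O1 sits on C3, and C3 bears a methyl group. O4 is the carbonyl oxygen on C6, and C6 bears an ethyl group. C8, with its one hydrogen, links C6 and C3, so O1 and O4 stand at the two ends of one chain.

The product is `CC/[C:6](=[CH:8]/[C:3](C)=[O:1])[O:4][SiH:7](C)C`. In it, O4-Si7 is a new bond and O1-Si7 is lost. C3-O1 rises to a double bond and O4-C6 drops to a single bond. C6-C8 rises to a double bond and C8-C3 drops to a single bond. The two oxygen atoms trade roles, while the carbon ends stay distinct: ethyl on C6, methyl on C3.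

The saddle point and the minima on both sides were optimised at B3LYP-D3(BJ)/def2-SVP; every other level here is a single point on those structures. Three questions are open. What does each further level do to the barrier? How high is the barrier at each level? What energy separates the two sides of the step?

What follows is electronic energy at B3LYP-D3(BJ)/def2-SVP in the gas phase wherever nothing else is named, with each barrier counted from the reactant at its lowest located minimum.

Starting with the shifts, set against B3LYP-D3(BJ)/def2-SVP, M06-2X/6-311+G(d,p)//B3LYP-D3(BJ)/def2-SVP raises the barrier, counted from the reactant at its lowest located minimum, by 1.8 kcal/mol, both in electronic energy in the gas phase. Turning to the second further level, set against B3LYP-D3(BJ)/def2-SVP, ωB97X-D/def2-SVP//B3LYP-D3(BJ)/def2-SVP moves the barrier, counted from the reactant at its lowest located minimum, by 0.2 kcal/mol, which counts as about the same, both in electronic energy in the gas phase.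

Now the barriers themselves. The passage of silicon from O1 to O4 has a barrier in electronic energy above the reactant at its lowest located minimum at B3LYP-D3(BJ)/def2-SVP in the gas phase that comes to 7.4 kcal/mol. The next level assigns the saddle point a barrier in electronic energy above the reactant at its lowest located minimum at M06-2X/6-311+G(d,p)//B3LYP-D3(BJ)/def2-SVP in the gas phase that comes to 9.2 kcal/mol. Last in the order comes a barrier in electronic energy above the reactant at its lowest located minimum at ωB97X-D/def2-SVP//B3LYP-D3(BJ)/def2-SVP in the gas phase that comes to 7.5 kcal/mol.

A separate matter is the balance between `CCC(=O)/C=C(/C)O[SiH](C)C` and `CC/C(=C/C(C)=O)O[SiH](C)C`. The calculation assigns the step a reaction energy of 0.4 kcal/mol in electronic energy between the separate, relaxed molecules of the two sides at B3LYP-D3(BJ)/def2-SVP in the gas phase. Next comes a reaction energy of 0.0 kcal/mol in electronic energy between the separate, relaxed molecules of the two sides at M06-2X/6-311+G(d,p)//B3LYP-D3(BJ)/def2-SVP in the gas phase. The third level gives a reaction energy of 0.4 kcal/mol in electronic energy between the separate, relaxed molecules of the two sides at ωB97X-D/def2-SVP//B3LYP-D3(BJ)/def2-SVP in the gas phase.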